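`CC[N:9]=[N+:3]=[N-:5].C/[CH:8]=[CH:1]/[N+](=O)[O-]>>CC[N:9]1[N:3]=[N:5][C@@H:8](C)[C@@H:1]1[N+](=O)[O-]`

`CC[N:9]=[N+:3]=[N-:5].CC/[CH:1]=[CH:8]/C>>CC[N:9]1[N:3]=[N:5][C@@H:8](C)[C@@H:1]1CC`

The two reactions drawn here belong to one class: read from left to right, each is a 1,3-dipolar cycloaddition of an azide to an alkene.

One group differs between the two drawings, and it sits on C1: the nitro member has a nitro group there, bonded through its nitrogen, and the ethyl member has an ethyl group, bonded through its methylene carbon. Everything else is shared. Note to self: in both members the azide is ethyl azide, a chain of N9, N3 and N5 with the ethyl on N9, a formal plus on N3 and a formal minus on N5. Its partner is an alkene with a C1-C8 double bond, its two substituents trans across that bond. C8 bears a methyl group and one hydrogen; C1 bears the varied group and one hydrogen. Two bonds form: N9-C1 and N5-C8. None is drawn as breaking outright. N9-N3 drops to a single bond, and C1-C8 drops to a single bond. So the varied group stands directly on a reacting atom, the carbon that takes N9. Each product is a five-membered triazoline ring, running N9, N3, N5, C8, C1, with a double bond drawn between N3 and N5 and every substituent still on its original atom.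

A gap is called only where it is larger than 1.0 kcal/mol; both levels use one set of geometries, optimised at B3LYP-D3(BJ)/def2-SVP; the kind of energy and the medium stay the same throughout: electronic energy, in the gas phase; the two barriers have the same kind of zero: the separated molecules.

At B3LYP/def2-SVP one finds a barrier of 18.6 kcal/mol for the nitro member and of 22.1 kcal/mol for the ethyl member, a gap of 3.5 kcal/mol with the nitro member as the lower.

At B3LYP-D3(BJ)/def2-SVP the calculation gives 10.6 kcal/mol for the nitro member and 14.4 kcal/mol for the ethyl member; between the two lies a gap of 3.8 kcal/mol, the nitro member being the lower.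

The nitro member's barrier moves by -8.0 kcal/mol from B3LYP/def2-SVP to B3LYP-D3(BJ)/def2-SVP, the ethyl member's by -7.7 kcal/mol: the gap (the ethyl member's barrier less the nitro member's) goes from +3.5 kcal/mol to +3.8 kcal/mol and so moves by 0.3 kcal/mol.

Across 490 counted pairs of 505 reactions in this class, a gap moves by 0.6 kcal/mol in the median where a barrier moves by 7.5 kcal/mol (sizes alone), and by 1.3 kcal/mol or less in eight pairs of ten; of the 267 pairs whose gap is called at B3LYP/def2-SVP, the order at B3LYP-D3(BJ)/def2-SVP is the same in 218, the reverse in 1 and too close to call in 48; the count takes in this pair too.

Should a further pair of this class come up, the gap at B3LYP/def2-SVP stands for the gap at B3LYP-D3(BJ)/def2-SVP, give or take 1.3 kcal/mol in eight cases of ten; the barriers themselves move at least twice as far: 7.5 kcal/mol in the median against 0.6 kcal/mol; none of these numbers says how accurate either level is.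

For this pair the gap's move is 0.3 kcal/mol: within the 1.3 kcal/mol that covers eight cases of ten; the pair's order holds: the nitro member has the lower barrier at B3LYP/def2-SVP and at B3LYP-D3(BJ)/def2-SVP.

How often such an estimate holds was counted on some computed cases of the class; for further cases it may hold less often.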